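I begin with the drawing: `C[N-:4][N+:2]#[C:9]C(F)(F)F.Fc1ccc(C[C:8]#[CH:7])cc1>>C[n:4]1[n:2][c:9](C(F)(F)F)[cH:7][c:8]1Cc1ccc(F)cc1`. The forecaster thought first that the trifluoromethyl group should pull electron density out of C9. It reasoned that this pull should make C9 the electrophilic end of the dipole.

The step drawn here, read from left to right, is a 1,3-dipolar cycloaddition of a nitrile imine to an alkyne. Partner A is `C[N-:4][N+:2]#[C:9]C(F)(F)F`, which bears N2, N4 and C9, and partner B is `[CH:7]#[C:8]Cc1ccc(F)cc1`, which bears C7 and C8.

I read the atoms one by one and commit to each before I go on. N2 stands between N4 and C9. N4 carries the methyl group. C9 carries the trifluoromethyl group. C7 is the alkyne end with the hydrogen. C8 is the other alkyne carbon, and it carries the fluorobenzyl group. Two bonds form: C9-C7 and N4-C8. The product is a five-membered ring with N4, N2, C9, C7 and C8 in it. That is the map, and I stop here with what the drawing alone can tell me.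

Back to the forecaster's line. The forecaster reasoned that partner B should be the electron-rich side. It reasoned that C7 should be the more nucleophilic alkyne carbon and should meet C9. The forecaster argued that the benzyl group on C8 should make the N4-C8 contact costlier. It expected C9-C7 to be the shorter forming bond at the transition state and N4-C8 the longer one. The forecaster judged partner A to be a reactive, high-energy dipole. It reasoned that the trifluoromethyl group should narrow the frontier gap further. The forecaster thought that gap should set the barrier. The forecaster reasoned that a strongly exothermic step with long forming bonds should have an early transition state.

Now I open the calculation. Two questions come straight away: is there a saddle point, and how long are the two contacts there? The calculation locates one with a single imaginary frequency of 328i cm-1. Which motion does that mode carry? C9-C7 makes up 81% of the stretching of the two forming bonds in the imaginary mode, and N4-C8 makes up 19% of the stretching of the two forming bonds in the imaginary mode.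

One length at a time, then. The optimised structure has C9-C7 measuring 2.26 Å at the transition state. The forecast of 2.25 Å for C9-C7 turned out 0.01 Å too short, which counts as a hit. On to the nitrogen-carbon contact. In the same geometry I find N4-C8 measuring 2.58 Å. The forecast of 2.55 Å for N4-C8 turned out 0.03 Å too short, which counts as a hit. For scale I want the finished ring. It closes with C9-C7 measuring 1.41 Å at the product end of the path and N4-C8 measuring 1.37 Å.

Energies come next, and I fix their convention here. Unless the sentence names something else, read every energy as electronic energy at ωB97M-V/def2-TZVP on geometries from B3LYP-D3(BJ)/def2-SVP in the gas phase and every barrier as measured from the separated molecules. How high is the pass? The calculation gives a 6.9 kcal/mol barrier above the separated molecules, in electronic energy at ωB97M-V/def2-TZVP//B3LYP-D3(BJ)/def2-SVP in the gas phase. The blind forecast of 11.0 kcal/mol for the barrier in electronic energy above the separated molecules at ωB97M-V/def2-TZVP//B3LYP-D3(BJ)/def2-SVP in the gas phase turned out 4.1 kcal/mol too high.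

Then the other end of the path. Across the whole step I get a reaction energy of -120.1 kcal/mol between the separate, relaxed molecules of the two sides, in electronic energy at ωB97M-V/def2-TZVP//B3LYP-D3(BJ)/def2-SVP in the gas phase.

I still need the cost of getting to the pass. What does each partner pay to reach that geometry? I take the partners one at a time. The first bill is an electronic distortion energy of partner A of 11.1 kcal/mol at B3LYP-D3(BJ)/def2-SVP in the gas phase. The second bill is an electronic distortion energy of partner B of 3.9 kcal/mol at B3LYP-D3(BJ)/def2-SVP in the gas phase. Against these bills stands an electronic interaction energy of -13.2 kcal/mol between the two distorted partners at the transition state at B3LYP-D3(BJ)/def2-SVP in the gas phase.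

Now the bonds themselves. By bond order is meant the Wiberg bond order in the IAO basis, by charge the IAO charge, at B3LYP-D3(BJ)/def2-SVP. Inside partner A, the transition state has N2-N4 with a bond order of 1.58 at the transition state and C9-N2 with a bond order of 1.93. Inside partner B stands C7-C8 with a bond order of 2.65. The two new bonds show C9-C7 with a bond order of 0.23 and N4-C8 with a bond order of 0.13.

Has charge moved between the partners? Partner A has taken up 0.03 e of charge at the transition state, and partner B has given up 0.03 e of charge at the transition state.

Then the course of the path. Along the path the bonds change in one stage. Along the path C9-C7 changes before N4-C8.

One question remains. How far have the forming bonds come? C9-C7 has covered 17% of the way to its product bond order at the transition state, and N4-C8 has covered 11% of the way to its product bond order. The two forming bonds have made 14% of their change in bond order on average. The blind forecast that the transition state would be early holds: the transition state is early.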